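A: In `CC[C:3](=[O:6])/[CH:2]=[C:4](/C)[O:8][C:9](=O)c1ccc(Br)cc1>>CC/[C:3]([O:6][C:9](=O)c1ccc(Br)cc1)=[CH:2]/[C:4](C)=[O:8]`, O6-C9 forms and O8-C9 breaks.

B: Both of those end at C9. What is C9 as drawn?

A: The carbonyl carbon of the bromobenzoyl group. On the left it is bonded to O8, on the right to O6, and the bromophenyl ring and its own carbonyl oxygen stay on it on both sides.

B: And the two oxygens?

A: On the left, O8 is the singly bonded oxygen on C4, which also carries a methyl group. O6 is the ketone oxygen on C3, which also carries the ethyl group. C2, with its one hydrogen, joins C3 to C4.

B: So the acyl group passes from one end of the chain O8, C4, C2, C3, O6 to the other. What happens to the chain itself?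

A: O6-C3 drops to a single bond and C3-C2 rises to a double bond. C2-C4 drops to a single bond and C4-O8 rises to a double bond. So the ketone on the right is C4 with O8, next to the methyl group, and O6 has become the ester oxygen on C3.

B: As drawn, how do the ends of the chain stand across the double bonds?

A: On the left, C3 and O8 stand on the same side of the C2-C4 double bond. On the right, O6 and C4 stand on the same side of the C3-C2 double bond.

B: So both sides have the same kinds of bonds: one ester, one ketone, one carbon-carbon double bond. Only the places of the ethyl and methyl groups relative to them differ. How high is the saddle point of this shift?

A: Energies are electronic, at B3LYP-D3(BJ)/def2-SVP; the barrier is counted from the minimum at the reactant end of the path; each number in a solvent rests on single points at the gas-phase geometries and is set against the gas phase; 0.5 kcal/mol or less counts as about the same. The calculation gives this acyl shift a barrier of 15.3 kcal/mol in the gas phase.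

B: In acetonitrile the conductor-like model raises the barrier by 0.1 kcal/mol and SMD lowers it by 0.2 kcal/mol: both count as about the same as in the gas phase.

A: In toluene the conductor-like model leaves the barrier unchanged to the tenth of a kcal/mol and SMD lowers it by 0.1 kcal/mol: both count as about the same as in the gas phase.

B: Acetonitrile and toluene leave the barrier about where the other does, 0.1 kcal/mol apart, both in the conductor-like model.

A: By charge is meant the IAO charge.

B: The labelled atoms as drawn are the acyl carbon C9, the oxygens O6 and O8, and the chain carbons C3, C2 and C4, and at them O6-C9 forms, O8-C9 breaks, C3-C2 rises to a double bond, C4-O8 rises to a double bond, O6-C3 drops to a single bond and C2-C4 drops to a single bond.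

A: Signs aside, the labelled atoms bear 0.12 e more charge at the transition state than at the reactant end of the path. Take 100 steps computed alike whose labelled atoms bear over 0.10 e more charge, signs aside, at the transition state: acetonitrile in the conductor-like model lowers the barrier in 62 of them, leaves it about the same in 21 and raises it in 17; this step is among the 21 with about the same barrier; in SMD acetonitrile leaves this step's barrier about the same.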